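In the reaction as drawn, `CCC/[C:5]([CH:7]=[CH2:1])=[CH:4]/[CH:9]=[C:8]=O>>CCC[C:5]1=[CH:7][CH2:1][C:8](=O)[CH:9]=[CH:4]1`, the one bond to be made is C8-C1, and no connection between two atoms has to be broken. As drawn, from left to right, this step is a six-electron ring closure of a dienylketene to a cyclohexa-2,4-dienone. The reactant is an open chain. C8 is the central carbon of the ketene unit, doubly bonded to oxygen and to C9, and carries no hydrogen. C9 is joined by a single bond to C4, and C4 is doubly bonded to C5. C5 bears the propyl group and a vinyl group, whose inner carbon is C7 and whose methylene end is C1. Across the C4-C5 double bond, C9 is drawn on the same side as C7, and the propyl group on the opposite side. The new C8-C1 bond closes a six-membered carbocycle of C8, C1, C7, C5, C4 and C9. C8-C9, C4-C5 and C7-C1 drop to single bonds, and C9-C4 and C5-C7 rise to double bonds. C8 is now a ring ketone carbon and C1 a ring methylene between C7 and C8. Counted from the reactant at its lowest located minimum: electronic energies, gas phase, geometries from B3LYP-D3(BJ)/def2-SVP throughout. 14.7 kcal/mol at M06-2X/def2-TZVP, 13.9 kcal/mol at ωB97M-V/def2-TZVP: this step's barrier moves by -0.8 kcal/mol between the two. Eight of ten of the 115 steps of its class computed alike show a move between -1.1 kcal/mol and -0.4 kcal/mol, with a median of -0.7 kcal/mol: this step lies inside that span. For a next step of this class computed alike, add the class's median to its barrier at M06-2X/def2-TZVP and allow 0.4 kcal/mol either way for the barrier at ωB97M-V/def2-TZVP: it held in eight of ten or more of these steps. Taken as it is, this step's barrier at M06-2X/def2-TZVP misses the one at ωB97M-V/def2-TZVP by 0.8 kcal/mol; with the median added the sum reads 14.0 kcal/mol and misses by 0.1 kcal/mol: within the allowance. This step belongs to the 115 steps counted.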